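What gap separates two kinds of calculation on the barrier of this step, and what do I allow for on a next step of its class?

Start with the drawing: `C/[C:1]([N:3]=[N+:7]=[N-:2])=[N:6]\c1ccc(C2CC2)cc1>>C[c:1]1[n:3][n:7][n:2][n:6]1-c1ccc(C2CC2)cc1`. As drawn, from left to right, this step is an azide-tetrazole ring closure.

Look at C1 in the reactant. It carries a methyl group, the azide chain through N3, and a double bond to N6. The azide chain runs from N3 through N7 to the end atom N2, and it is drawn with two double bonds, one between N3 and N7 and one between N7 and N2. N7 bears the formal positive charge and N2 the formal negative charge. N6 is the imine nitrogen, and it bears a phenyl ring. That ring has a cyclopropyl group at the position para to N6. The methyl group, the phenyl ring and the cyclopropyl group keep their own bonds on both sides of the arrow.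

Now the bonds that change. One bond forms: N6-N2, between the nitrogen that bears the phenyl ring and the negatively charged end of the azide chain. Three further bonds change order, with the new ring read in its Kekulé form. C1-N3, a single bond in the reactant, gains double-bond character. N6-C1, the double bond of the reactant, drops to a single bond. N3-N7, drawn double in the azide chain, ends up as a single bond inside the ring, while N7-N2 stays double. No bond breaks.

The product carries one new five-membered ring, a tetrazole, and no formal charges. Its ring atoms are C1, N3, N7, N2 and N6. C1 bears the methyl group, and N6 now bears the phenyl ring and two ring bonds.

On geometries from B3LYP-D3(BJ)/def2-SVP throughout: electronic energies in the gas phase, with barriers from the reactant at its lowest located minimum. Between B3LYP-D3(BJ)/def2-SVP and B3LYP-D3(BJ)/def2-TZVP this step's barrier moves by +0.4 kcal/mol: from 13.8 kcal/mol to 14.2 kcal/mol. The 355 steps of its class computed alike show -0.1 kcal/mol in the median for that change, eight of ten between -0.5 kcal/mol and +0.7 kcal/mol: this step lies inside that span. Between B3LYP-D3(BJ)/def2-SVP and B3LYP-D3(BJ)/def2-TZVP the class's median move is small, -0.1 kcal/mol: on a next step of this class computed alike it is the allowance that counts: 0.8 kcal/mol around the barrier at B3LYP-D3(BJ)/def2-SVP with the median added, as in eight of ten or more of these steps. On this step itself 13.8 kcal/mol with the median added gives 13.7 kcal/mol, 0.5 kcal/mol from the 14.2 kcal/mol at B3LYP-D3(BJ)/def2-TZVP: within that allowance.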